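How high is the barrier in this step, and what does its transition state look like: `Fc1ccc([N:9]=[N+:6]=[N-:4])cc1.C[C:8]#[CH:5]>>C[c:8]1[n:4][n:6][n:9](-c2ccc(F)cc2)[cH:5]1`?

On seeing these structures, the forecaster thought that the fluorine on the ring would be a poor donor and a poor acceptor. It reasoned that the azide would then behave as an ordinary aryl azide.

Before we follow that thought further, let us read the drawing together. The step drawn here, read from left to right, is a 1,3-dipolar cycloaddition of an azide to an alkyne. Partner A is `[N-:4]=[N+:6]=[N:9]c1ccc(F)cc1`, which bears N4, N6 and N9, and partner B is `[CH:5]#[C:8]C`, which bears C5 and C8. In partner A, N9 carries the fluorinated ring, N6 is the middle nitrogen and N4 is the end of the chain. In partner B, C8 carries the methyl group and C5 carries the hydrogen. Two bonds form, N9-C5 and N4-C8, and they close a ring. The product ring has five members, three nitrogens and two carbons, with the methyl group on one ring carbon and the fluorinated ring on a nitrogen.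

Now back to the forecaster. The forecaster judged that partner B would be a poor reaction partner, with nothing electron-deficient about it. The forecaster reasoned that the methyl group on C8 would raise the highest filled orbital of partner B only slightly. The forecaster concluded that the barrier should be an ordinary one for an uncatalysed addition of this kind.

Then it turned to the two new bonds. The forecaster mistakenly reasoned that N4 would be the more nucleophilic end of the azide, and that N9 would be the more electrophilic nitrogen, when in fact the substituted N9 is the nucleophilic end and the terminal N4 the electrophilic one. It expected N4-C8 to be slightly shorter than N9-C5 at the transition state. Both bonds should be much longer than the single bonds of the product, and the forecaster concluded that the transition state should lie early.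

With that in hand, we can go to the calculation, one item at a time. The level is ωB97M-V/def2-TZVP//B3LYP-D3(BJ)/def2-SVP in the gas phase, the energies are given in electronic energy and a barrier is counted from the separated molecules, unless something else is named. The path runs in one stage. Your first question has two answers in the calculation. One is a barrier that comes to 15.2 kcal/mol in electronic energy above the separated molecules at B3LYP-D3(BJ)/def2-SVP in the gas phase. The other is a barrier that comes to 20.9 kcal/mol in electronic energy above the separated molecules at ωB97M-V/def2-TZVP//B3LYP-D3(BJ)/def2-SVP in the gas phase. The blind forecast of 25.0 kcal/mol for the barrier in electronic energy above the separated molecules at ωB97M-V/def2-TZVP//B3LYP-D3(BJ)/def2-SVP in the gas phase was 4.1 kcal/mol too high. Beyond the top lies a reaction energy that comes to -71.1 kcal/mol in electronic energy between the separate, relaxed molecules of the two sides at ωB97M-V/def2-TZVP//B3LYP-D3(BJ)/def2-SVP in the gas phase.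

Now let us look at the top of the path itself, the saddle point, which has a single imaginary frequency of 413i cm-1. At the nitrogen bearing the ring, the optimised structure has N9-C5 measuring 2.21 Å at the transition state. The forecast of 2.30 Å for N9-C5 was 0.09 Å too long, which counts as a hit. At the far end of the azide, the same structure has N4-C8 measuring 2.15 Å. The forecast of 2.20 Å for N4-C8 was 0.05 Å too long, which counts as a hit. Set side by side, N9-C5 at the transition state, 2.21 Å, is longer than N4-C8, 2.15 Å. For scale, the path ends with N9-C5 measuring 1.37 Å at the product end of the path and N4-C8 measuring 1.37 Å.

What does it take to reach that geometry? For one molecule it takes 19.7 kcal/mol of electronic energy to distort partner A into its transition-state shape at B3LYP-D3(BJ)/def2-SVP in the gas phase. For the other it takes 7.9 kcal/mol of electronic energy to distort partner B into its transition-state shape at B3LYP-D3(BJ)/def2-SVP in the gas phase. Against these costs stands an electronic interaction energy of -12.5 kcal/mol between the two distorted partners at the transition state at B3LYP-D3(BJ)/def2-SVP in the gas phase. Among the frontier orbitals of the separate molecules, the gap from the HOMO of partner B to the LUMO of partner A at B3LYP-D3(BJ)/def2-SVP, 6.1 eV, is smaller than the gap from the HOMO of partner A to the LUMO of partner B at B3LYP-D3(BJ)/def2-SVP, 7.7 eV.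

A further look at the saddle point needs a definition. By bond order is meant the Wiberg bond order in the IAO basis, by charge the IAO charge, at B3LYP-D3(BJ)/def2-SVP. Between the two molecules, partner A has taken up 0.05 e of charge at the transition state, and partner B has given up 0.05 e of charge at the transition state. The new bonds show a bond order of 0.27 for N9-C5 at the transition state and a bond order of 0.31 for N4-C8. Inside the two molecules, the calculation has a bond order of 2.11 for N6-N4 and a bond order of 2.53 for C5-C8. Back at the new bonds, N9-C5 stands at 22% of its change in bond order, and N4-C8 stands at 23% of its change in bond order. N4-C8 and N9-C5 are about equally far along at the transition state. Put on one scale, the two forming bonds have made 23% of their change in bond order on average at the transition state. The blind forecast that the transition state would be early holds: this is an early transition state.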